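Read the drawing: `C/[CH:2]=[CH:9]/[CH:1]=[CH2:4].CCOC[CH:7]=[O:8]>>CCOC[C@H:7]1[C@H:2](C)[CH:9]=[CH:1][CH2:4][O:8]1`. On the left, an open chain of four carbons runs C2, C9, C1, C4. A methyl group sits on C2, and C4 is a methylene end. The partner is an aldehyde: C7 carries one hydrogen and the ethoxymethyl group, and O8 is its oxygen.

Which bonds change? Across the arrow, C2-C7 forms and C4-O8 forms. C7-O8 drops to a single bond, C2-C9 and C1-C4 drop to single bonds, and C9-C1 rises to a double bond. The carbon with the methyl group is now bonded to the former aldehyde carbon, the methylene end is bonded to the oxygen, and the product holds a ring of six atoms. As drawn, from left to right, this step is a hetero-Diels-Alder reaction of a diene with a heterodienophile.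

Where does the path rest? The saddle point and the minima on both sides were optimised at B3LYP-D3(BJ)/def2-SVP in the gas phase. At that saddle point the reacting atoms form a ring of six atoms, and the transition state is exo. Every other level below is a single point on those geometries.

How high is the barrier, and how far does the number differ from level to level? Unless the sentence names something else, read every energy as electronic energy at B3LYP-D3(BJ)/def2-SVP in the gas phase and every barrier as measured from the separated molecules.

Take the shifts before the barriers. A change of basis set alone stands at the head of the line. With B3LYP-D3(BJ)/def2-SVP as the reference, B3LYP-D3(BJ)/6-31G(d)//B3LYP-D3(BJ)/def2-SVP moves the barrier, counted from the separated molecules, by no more than 0.7 kcal/mol, in electronic energy in the gas phase: the two values count as about the same. The next level keeps that basis set and takes the plain form of the functional. With B3LYP-D3(BJ)/def2-SVP as the reference, B3LYP/6-31G(d)//B3LYP-D3(BJ)/def2-SVP gives a barrier, counted from the separated molecules, that is 9.2 kcal/mol higher, in electronic energy in the gas phase. Another functional follows, on the basis set of the geometry's own level. With B3LYP-D3(BJ)/def2-SVP as the reference, ωB97X-D/def2-SVP//B3LYP-D3(BJ)/def2-SVP gives a barrier, counted from the separated molecules, that is 3.9 kcal/mol higher, in electronic energy in the gas phase. That functional then appears on a different basis set. With B3LYP-D3(BJ)/def2-SVP as the reference, ωB97X-D/6-311+G(d,p)//B3LYP-D3(BJ)/def2-SVP gives a barrier, counted from the separated molecules, that is 6.9 kcal/mol higher, in electronic energy in the gas phase. One more functional closes the line, on that same basis set. With B3LYP-D3(BJ)/def2-SVP as the reference, M06-2X/6-311+G(d,p)//B3LYP-D3(BJ)/def2-SVP gives a barrier, counted from the separated molecules, that is 5.3 kcal/mol higher, in electronic energy in the gas phase.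

What, then, are the barriers themselves, level by level? The calculation's reference is a 22.3 kcal/mol barrier in electronic energy above the separated molecules at B3LYP-D3(BJ)/def2-SVP in the gas phase. In the order of the shifts, the line opens with a 21.6 kcal/mol barrier in electronic energy above the separated molecules at B3LYP-D3(BJ)/6-31G(d)//B3LYP-D3(BJ)/def2-SVP in the gas phase. Next comes a 31.5 kcal/mol barrier in electronic energy above the separated molecules at B3LYP/6-31G(d)//B3LYP-D3(BJ)/def2-SVP in the gas phase. The third entry is a 26.2 kcal/mol barrier in electronic energy above the separated molecules at ωB97X-D/def2-SVP//B3LYP-D3(BJ)/def2-SVP in the gas phase. The fourth is a 29.2 kcal/mol barrier in electronic energy above the separated molecules at ωB97X-D/6-311+G(d,p)//B3LYP-D3(BJ)/def2-SVP in the gas phase. The line ends with a 27.6 kcal/mol barrier in electronic energy above the separated molecules at M06-2X/6-311+G(d,p)//B3LYP-D3(BJ)/def2-SVP in the gas phase.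

Now the reaction energies, in the same order of levels. The reference value is a reaction energy that comes to -25.8 kcal/mol in electronic energy between the separate, relaxed molecules of the two sides at B3LYP-D3(BJ)/def2-SVP in the gas phase. The line opens with a reaction energy that comes to -25.5 kcal/mol in electronic energy between the separate, relaxed molecules of the two sides at B3LYP-D3(BJ)/6-31G(d)//B3LYP-D3(BJ)/def2-SVP in the gas phase. Next stands a reaction energy that comes to -17.8 kcal/mol in electronic energy between the separate, relaxed molecules of the two sides at B3LYP/6-31G(d)//B3LYP-D3(BJ)/def2-SVP in the gas phase. The third entry is a reaction energy that comes to -31.1 kcal/mol in electronic energy between the separate, relaxed molecules of the two sides at ωB97X-D/def2-SVP//B3LYP-D3(BJ)/def2-SVP in the gas phase. The fourth is a reaction energy that comes to -25.2 kcal/mol in electronic energy between the separate, relaxed molecules of the two sides at ωB97X-D/6-311+G(d,p)//B3LYP-D3(BJ)/def2-SVP in the gas phase. The calculation closes with a reaction energy that comes to -27.3 kcal/mol in electronic energy between the separate, relaxed molecules of the two sides at M06-2X/6-311+G(d,p)//B3LYP-D3(BJ)/def2-SVP in the gas phase.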